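What happens when this alcohol meets this ketone, and how high is the barrier?

Read the groups at the reacting atoms straight off the drawing: `C[C@@H:6](c1ccoc1)[OH:7].C1CC[C:4](=[O:8])C1>>C[C:6](c1ccoc1)=[O:7].C1CC[CH:4]([OH:8])C1`.

As drawn, from left to right, this step is an uncatalysed transfer of two hydrogens from an alcohol to a carbonyl group.

Take the alcohol on the left. Its hydroxyl group, O7-H7, stands on C6, and C6 also bears H6, a methyl group and a furan ring. These are four different groups, and the drawing marks C6 as a stereocentre with a defined configuration. The furan ring has five atoms, four carbons and one oxygen. The ring carbon joined to C6 is not bonded to the ring oxygen.

Now take the ketone, which is cyclopentanone, a ring of five carbons. Its carbonyl carbon, C4, is double-bonded to O8 and has a ring methylene group on each side. As drawn, neither C4 nor O8 carries a hydrogen.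

Next come the changes between the named atoms, and there are three pairs to follow. H6 is bonded to C6 on the left and to C4 on the right: H6-C6 breaks and H6-C4 forms. H7 is bonded to O7 on the left and to O8 on the right: O7-H7 breaks and H7-O8 forms. Each of the two carbon-oxygen bonds changes its order: C6-O7 rises to a double bond and C4-O8 drops to a single bond. No carbon-carbon bond forms or breaks, and neither ring opens.

The new ketone has C6 as its carbonyl carbon, with O7 double-bonded to it and the methyl group and furan ring as its other two partners. The new alcohol is cyclopentanol, in which C4 bears the former H6 and the hydroxyl group H7-O8.

B3LYP-D3(BJ)/def2-SVP for energies, geometries and harmonic frequencies alike, ideal gases at 298.15 K and 1 atm each; in this class two molecules meet at the saddle point, and barriers count from the separated molecules. A Gibbs free energy of activation adds to the electronic barrier the changes in zero-point energy, thermal enthalpy and, times minus the temperature, entropy. In electronic energy 18.5 kcal/mol, in free energy 27.7 kcal/mol: this reaction's correction comes to +9.2 kcal/mol. Two molecules become one unit at the saddle point, so free motion turns into vibration: the entropy term alone comes to +12.8 kcal/mol. 91 reactions counted for the class: a median correction of +9.7 kcal/mol, four in five between +8.9 kcal/mol and +10.4 kcal/mol; here it lies inside that range. Adding 9.7 kcal/mol to the electronic barrier of each of these reactions gave the one in free energy to within 0.8 kcal/mol in at least four cases in five: the margin to keep. This reaction's own sum, 28.2 kcal/mol, misses the computed 27.7 kcal/mol by 0.5 kcal/mol: inside the margin. On the same geometries the more reliable ωB97M-V/def2-TZVP gives this step an electronic barrier of 27.8 kcal/mol.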